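Student: When people quote the barrier of a step, which number do they mean, and how many numbers can one saddle point have?

Tutor: Take one step and read the drawing first: `COC[C:8]#[N+:9][S-:6].CC/[CH:4]=[N:1]/C>>CC[C@H:4]1[C:8](COC)=[N:9][S:6][N:1]1C`. On the left, C8 carries a methoxymethyl group and is triple-bonded to N9, which bears the positive formal charge; S6, bonded to N9, bears the negative one. In the other molecule, C4 carries an ethyl group and a hydrogen, and N1 carries a methyl group. On the right, two bonds have formed, C8-C4 and S6-N1, and they close a five-membered ring of C4, C8, N9, S6 and N1. C4-N1 drops to a single bond, and C8-N9 is drawn double.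

The step drawn here, read from left to right, is a 1,3-dipolar cycloaddition of a nitrile sulfide to an imine.

This way round is one of two ways in which these two partners could add; calculation alone does not settle which way such partners take in an experiment.

What is open, then? How high is the barrier of this step, and what becomes of that height as the kind of energy, the level and the medium change? Unless the sentence names something else, read every energy as electronic energy at ωB97M-V/def2-TZVP on geometries from B3LYP-D3(BJ)/def2-SVP in the gas phase and every barrier as measured from the separated molecules. The calculation gives a 17.0 kcal/mol barrier in electronic energy above the separated molecules at ωB97M-V/def2-TZVP//B3LYP-D3(BJ)/def2-SVP in the gas phase.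

Now walk through the kinds of energy. The next kind brings a 17.8 kcal/mol barrier in electronic energy with zero-point energy above the separated molecules at ωB97M-V/def2-TZVP//B3LYP-D3(BJ)/def2-SVP in the gas phase. Then comes a 17.3 kcal/mol barrier in enthalpy above the separated molecules at ωB97M-V/def2-TZVP//B3LYP-D3(BJ)/def2-SVP in the gas phase. For free energy, the saddle point stands at a 30.2 kcal/mol barrier in free energy (harmonic, 1 atm) above the separated molecules at ωB97M-V/def2-TZVP//B3LYP-D3(BJ)/def2-SVP in the gas phase. The treatment of low modes after Grimme gives each vibration an entropy between that of a harmonic oscillator and that of a free rotor, closer to the rotor the softer the vibration, while zero-point energy and enthalpy stay harmonic. With low modes treated that way, the saddle point stands at a 31.0 kcal/mol barrier in free energy (low modes after Grimme, 1 atm) above the separated molecules at ωB97M-V/def2-TZVP//B3LYP-D3(BJ)/def2-SVP in the gas phase. A change of standard state leads to a 28.3 kcal/mol barrier in free energy (harmonic, 1 M) above the separated molecules at ωB97M-V/def2-TZVP//B3LYP-D3(BJ)/def2-SVP in the gas phase. The same change, with low modes after Grimme, leads to a 29.2 kcal/mol barrier in free energy (low modes after Grimme, 1 M) above the separated molecules at ωB97M-V/def2-TZVP//B3LYP-D3(BJ)/def2-SVP in the gas phase.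

Now hold the geometries fixed and vary the level: the barrier in electronic energy above the separated molecules in the gas phase, always with the saddle point and the minima on both sides as optimised at B3LYP-D3(BJ)/def2-SVP, comes to 11.8 kcal/mol at B3LYP-D3(BJ)/def2-SVP, 14.5 kcal/mol at B3LYP-D3(BJ)/def2-TZVP, 18.8 kcal/mol at M06-2X/def2-TZVP, 17.5 kcal/mol at ωB97X-D/6-311+G(d,p) and 17.0 kcal/mol at ωB97M-V/def2-TZVP. Go through them one at a time. Set against B3LYP-D3(BJ)/def2-SVP, B3LYP-D3(BJ)/def2-TZVP//B3LYP-D3(BJ)/def2-SVP raises the barrier, counted from the separated molecules, by 2.7 kcal/mol; both barriers are in electronic energy in the gas phase. Next, set against B3LYP-D3(BJ)/def2-SVP, ωB97X-D/6-311+G(d,p)//B3LYP-D3(BJ)/def2-SVP raises the barrier, counted from the separated molecules, by 5.7 kcal/mol; both barriers are in electronic energy in the gas phase. Finally, set against B3LYP-D3(BJ)/def2-SVP, M06-2X/def2-TZVP//B3LYP-D3(BJ)/def2-SVP raises the barrier, counted from the separated molecules, by 7.0 kcal/mol; both barriers are in electronic energy in the gas phase.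

A surrounding continuum is the last thing to vary. At B3LYP-D3(BJ)/def2-SVP, in electronic energy, a conductor-like polarizable continuum model of acetonitrile in place of the gas phase raises the barrier, counted from the separated molecules, by 2.6 kcal/mol. Next, at B3LYP-D3(BJ)/def2-SVP, in electronic energy, the SMD (solvation model based on density) continuum model of acetonitrile in place of the gas phase raises the barrier, counted from the separated molecules, by 3.1 kcal/mol. Then, at B3LYP-D3(BJ)/def2-SVP, in electronic energy, a conductor-like polarizable continuum model of toluene in place of the gas phase raises the barrier, counted from the separated molecules, by 1.4 kcal/mol. Finally, at B3LYP-D3(BJ)/def2-SVP, in electronic energy, the SMD (solvation model based on density) continuum model of toluene in place of the gas phase raises the barrier, counted from the separated molecules, by 2.6 kcal/mol.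

And where does the step lead? The step has a reaction energy of -24.9 kcal/mol in electronic energy between the minima at the two ends of the path at B3LYP-D3(BJ)/def2-SVP in the gas phase. It also has a reaction energy of -35.3 kcal/mol in electronic energy between the minima at the two ends of the path at ωB97M-V/def2-TZVP//B3LYP-D3(BJ)/def2-SVP in the gas phase.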